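What sits on the reacting atoms can be read from the drawing: `FC(F)[C:9]([CH:10]=[C:7]=[O:4])=[O:5].C[CH:3]=[O:8]>>C[C@H:3]1[O:5][C:9](C(F)F)=[CH:10][C:7](=[O:4])[O:8]1`. The first molecule, `[O:4]=[C:7]=[CH:10][C:9](=[O:5])C(F)F`, holds the ketene carbon C7, double-bonded to O4 and to C10. C10 is joined to the carbonyl carbon C9, which bears O5 and a difluoromethyl group. The second molecule is the aldehyde `C[CH:3]=[O:8]`, with O8 double-bonded to C3, and C3 carries a methyl group and a hydrogen. In the other member `[CH2:3]=[O:8]` stands in its place, and C3 carries two hydrogens.

Where does the one change sit? On C3 itself, an atom that gains a bond. O5-C3 forms, C7-O8 forms, and the product `C[C@@H:3]1[O:8][C:7](=[O:4])[CH:10]=[C:9](C(F)F)[O:5]1` has a ring of six atoms. In that ring C3-O8 drops to a single bond, O5-C9 drops to a single bond, C10-C7 drops to a single bond, and C9-C10 rises to a double bond.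

What would one expect from these structures? The forecaster pictured C3 as carrying partial positive character, which a methyl group could stabilize. The forecaster reasoned that the methyl group would also make C3 less electrophilic toward O5. It judged that this loss should outweigh the stabilization. Formaldehyde was expected to be the more reactive partner. The forecaster concluded that the hydrogen member would have the lower barrier. It guessed a figure for that gap as well.

Energies are given in electronic energy at ωB97M-V/def2-TZVP//B3LYP-D3(BJ)/def2-SVP in the gas phase, unless something else is named, and a barrier is counted from the separated molecules. The blind forecast that the hydrogen member would have the lower barrier does not hold: the barrier in electronic energy above the separated molecules at ωB97M-V/def2-TZVP//B3LYP-D3(BJ)/def2-SVP in the gas phase for the methyl member, 1.3 kcal/mol, is lower than that for the hydrogen member, 2.5 kcal/mol. As for the size of the gap, the blind forecast of 3.0 kcal/mol for the gap by which the hydrogen member would lie below the other, both barriers taken in electronic energy above the separated molecules at ωB97M-V/def2-TZVP//B3LYP-D3(BJ)/def2-SVP in the gas phase, came out 4.2 kcal/mol too large. From one member to the other, the barrier in electronic energy above the separated molecules at ωB97M-V/def2-TZVP//B3LYP-D3(BJ)/def2-SVP in the gas phase of the methyl member lies 1.2 kcal/mol below that of the hydrogen member.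

What do the two transition states look like? Charges are IAO charges and bond orders are Wiberg bond orders in the IAO basis, at B3LYP-D3(BJ)/def2-SVP. The transition state is early in both members. The change sits on C3. The bond to ask about is O5-C3. O5-C3 at the transition state of the methyl member, 2.32 Å, is longer than that bond at the transition state of the hydrogen member, 2.21 Å. The next bond to ask about is C7-O8, where O8 of the aldehyde meets the ketene carbon. C7-O8 at the transition state of the methyl member, 2.04 Å, is shorter than that bond at the transition state of the hydrogen member, 2.12 Å. Within the methyl member, C7-O8 at the transition state of the methyl member, 2.04 Å, is shorter than O5-C3, 2.32 Å. Within the hydrogen member, C7-O8 at the transition state of the hydrogen member, 2.12 Å, is shorter than O5-C3, 2.21 Å.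

What charge sits on the atoms of the bond at C3? At C3, the charge on C3 at the transition state of the hydrogen member, 0.17 e, is more negative than that at the transition state of the methyl member, 0.31 e. At O5, the charge on O5 at the transition state of the methyl member, -0.45 e, is more negative than that at the transition state of the hydrogen member, -0.42 e. For the atoms of the bond at the ketene carbon, the two members are about the same in the charge on C7 and the charge on O8, all at the transition state.

Where does the step end? In the closed ring, and the reaction energy in electronic energy between the separate, relaxed molecules of the two sides at ωB97M-V/def2-TZVP//B3LYP-D3(BJ)/def2-SVP in the gas phase for the methyl member, -31.6 kcal/mol, is higher than that for the hydrogen member, -34.1 kcal/mol.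

How do the barriers look with the method of the geometries? The barrier in electronic energy above the separated molecules at B3LYP-D3(BJ)/def2-SVP in the gas phase for the hydrogen member, -2.6 kcal/mol, is higher than that for the methyl member, -3.7 kcal/mol.

And the C7-O8 distance at the transition state: does it go along with the barrier in this pair?

In this pair the lower barrier in electronic energy above the separated molecules at ωB97M-V/def2-TZVP//B3LYP-D3(BJ)/def2-SVP in the gas phase goes with the shorter C7-O8 distance at the transition state.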